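In `Fc1ccccc1[C:6]#[N+:7][S-:1].FC(F)(F)[C:8]#[CH:5]>>Fc1ccccc1-[c:6]1[n:7][s:1][cH:5][c:8]1C(F)(F)F`, the bonds that have to be made are C6-C8 and S1-C5, and the bonds that have to give up their triple character are C6-N7 and C8-C5. As drawn, from left to right, this step is a 1,3-dipolar cycloaddition of a nitrile sulfide to an alkyne.

The left side holds two separate molecules. The first, `Fc1ccccc1[C:6]#[N+:7][S-:1]`, is the nitrile sulfide, a chain of C6, N7 and S1 in which C6 and N7 share a triple bond, N7 bears a formal positive charge and the terminal S1 bears a formal negative charge. Its C6 is attached to a benzene ring, and a fluorine stands ortho to that attachment. The second molecule, `[CH:5]#[C:8]C(F)(F)F`, is a terminal alkyne whose triple bond joins C8 and C5; C8 carries a trifluoromethyl group and C5 carries a hydrogen.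

The right side is a single neutral molecule, `Fc1ccccc1-[c:6]1[n:7][s:1][cH:5][c:8]1C(F)(F)F`, an isothiazole. Its five-membered ring runs S1, N7, C6, C8, C5 and back to S1, and no atom in it bears a formal charge. Two bonds form, each joining one molecule of the left side to the other, and no bond breaks outright. The pairing is the one drawn: the aryl-bearing C6 is bonded to the trifluoromethyl-bearing C8, which puts these two substituents on neighbouring ring atoms, and S1 is bonded to the hydrogen-bearing C5.

The energies are electronic, in the gas phase; a reaction energy is the difference between the separate, relaxed molecules of the two sides; the geometries come from B3LYP-D3(BJ)/def2-SVP and stay the same at both levels. At M06-2X/def2-TZVP this step's reaction energy is -84.9 kcal/mol; at ωB97M-V/def2-TZVP it is -91.6 kcal/mol, a shift of -6.7 kcal/mol. Over 396 counted steps of this class, the same change of level shifts the reaction energy by -6.8 kcal/mol in the median, by -7.8 kcal/mol to -5.9 kcal/mol in eight of ten; this step, one of those counted, lies inside that span. For a further step of this class, take 6.8 kcal/mol off the value at M06-2X/def2-TZVP, and the result estimates its reaction energy at ωB97M-V/def2-TZVP, allowing 1.0 kcal/mol, as far as that span reaches from the median; it is the shift's spread that the margin measures: how near either level comes to the true value is another matter. On this step: -84.9 kcal/mol less 6.8 kcal/mol gives -91.7 kcal/mol, where ωB97M-V/def2-TZVP gives -91.6 kcal/mol; the difference, 0.1 kcal/mol, is inside the margin.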